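Which bonds have to be made and which broken in `c1coc(C2CC[C:6](=[O+:4][O-:7])[CH2:1]C2)c1>>c1coc([C@H]2CC[C:6]([O:4][OH:7])=[CH:1]C2)c1`? H1-O7 has to form and H1-C1 has to break. H1 sits on the ring carbon C1, the neighbour of C6, and ends up on the end oxygen O7. In the drawn structures C1-C6 rises to a double bond and C6-O4 drops to a single bond. The six-membered carbon ring carries a furan ring on the carbon across from C6, and that group stays where it is. As drawn, from left to right, this step is a 1,4-shift of a hydrogen from the syn alkyl group of a carbonyl oxide to its end oxygen.

What has to be known next? How high does the saddle point between these two structures stand, how much does that height depend on the level chosen for the energy, and what happens to the reaction energy? The saddle point and the minima on both sides were optimised at B3LYP-D3(BJ)/def2-SVP, and every other level named below is a single point on those geometries. What follows is electronic energy at B3LYP-D3(BJ)/def2-SVP in the gas phase, with each barrier counted from the reactant at its lowest located minimum, wherever nothing else is named.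

The shifts come ahead of the barriers, taken one level at a time. What does a change of basis set do while the functional keeps its name? Going from B3LYP-D3(BJ)/def2-SVP to B3LYP-D3(BJ)/6-31G(d)//B3LYP-D3(BJ)/def2-SVP, in electronic energy in the gas phase, raises the barrier, counted from the reactant at its lowest located minimum, by 2.7 kcal/mol. The next basis set is shared by two levels with different functionals, and each needs its own check. Going from B3LYP-D3(BJ)/def2-SVP to M06-2X/6-311+G(d,p)//B3LYP-D3(BJ)/def2-SVP, in electronic energy in the gas phase, raises the barrier, counted from the reactant at its lowest located minimum, by 1.1 kcal/mol. Going from B3LYP-D3(BJ)/def2-SVP to ωB97X-D/6-311+G(d,p)//B3LYP-D3(BJ)/def2-SVP, in electronic energy in the gas phase, raises the barrier, counted from the reactant at its lowest located minimum, by 2.3 kcal/mol. One level remains, with a functional and a basis set of its own. Going from B3LYP-D3(BJ)/def2-SVP to ωB97M-V/def2-TZVP//B3LYP-D3(BJ)/def2-SVP, in electronic energy in the gas phase, moves the barrier, counted from the reactant at its lowest located minimum, by 0.4 kcal/mol: the two values count as about the same.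

A shift alone leaves the height itself open, so what are the barriers? The list opens with a 15.7 kcal/mol barrier in electronic energy above the reactant at its lowest located minimum at B3LYP-D3(BJ)/def2-SVP in the gas phase. In the order of the shifts, it continues with an 18.4 kcal/mol barrier in electronic energy above the reactant at its lowest located minimum at B3LYP-D3(BJ)/6-31G(d)//B3LYP-D3(BJ)/def2-SVP in the gas phase. The calculation then has a 16.8 kcal/mol barrier in electronic energy above the reactant at its lowest located minimum at M06-2X/6-311+G(d,p)//B3LYP-D3(BJ)/def2-SVP in the gas phase. Next in line stands an 18.0 kcal/mol barrier in electronic energy above the reactant at its lowest located minimum at ωB97X-D/6-311+G(d,p)//B3LYP-D3(BJ)/def2-SVP in the gas phase. The list closes with a 15.3 kcal/mol barrier in electronic energy above the reactant at its lowest located minimum at ωB97M-V/def2-TZVP//B3LYP-D3(BJ)/def2-SVP in the gas phase.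

That leaves the other end of the path: what separates reactant and product at these five levels? The reference here is a -18.2 kcal/mol reaction energy in electronic energy between the reactant and the product, each at its lowest located minimum at B3LYP-D3(BJ)/def2-SVP in the gas phase. In the order used so far, the first entry is a -14.4 kcal/mol reaction energy in electronic energy between the reactant and the product, each at its lowest located minimum at B3LYP-D3(BJ)/6-31G(d)//B3LYP-D3(BJ)/def2-SVP in the gas phase. The second is a -23.4 kcal/mol reaction energy in electronic energy between the reactant and the product, each at its lowest located minimum at M06-2X/6-311+G(d,p)//B3LYP-D3(BJ)/def2-SVP in the gas phase. The third is a -18.5 kcal/mol reaction energy in electronic energy between the reactant and the product, each at its lowest located minimum at ωB97X-D/6-311+G(d,p)//B3LYP-D3(BJ)/def2-SVP in the gas phase. The last entry is a -21.1 kcal/mol reaction energy in electronic energy between the reactant and the product, each at its lowest located minimum at ωB97M-V/def2-TZVP//B3LYP-D3(BJ)/def2-SVP in the gas phase.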